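What sits on the reacting atoms? In `[H]/N=[CH:3]\C.N/[CH:7]=[N:9]\O>>[H]/N=[C:3](\C)[C@H:7](N)[NH:9]O`, C3 carries a methyl group and a hydrogen, H3, beside its double bond to an imine nitrogen; C7 carries an amino group and a hydrogen; N9 carries a hydroxyl group.

A class here gathers steps in which the same bonds change; in this step a carbon-carbon bond forms, a hydrogen-nitrogen bond forms, a carbon-hydrogen bond breaks and a carbon-nitrogen double bond becomes a single bond; its fellow members are steps that start from two molecules, from a public data set, recomputed here. The class takes in which changing bonds share an atom and leaves out all else in a structure; in size the members go up to 10 non-hydrogen atoms.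

What are the two molecules? One is a small imine, with C3 as its carbon and a single hydrogen on its nitrogen. The other holds one carbon, C7, double-bonded to N9, so that an amino group and a hydroxyl group stand at the two ends of that double bond.

Which bonds change, and between which atoms? C3-C7 is a new bond between the two molecules, carbon to carbon. The C3-H3 bond breaks, and H3 passes to N9, where the new H3-N9 bond stands. C7-N9 drops to a single bond. At the saddle point, C3, C7, N9 and H3 make up a ring of four atoms.

What is new in the product? C3 now bears C7 where H3 stood. C7 has become a stereocentre, with its hydrogen, the amino group, C3 and N9 around it. N9 bears the former H3 beside its hydroxyl group.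

Electronic energies in the gas phase, barriers from the separated molecules; both levels on geometries from B3LYP-D3(BJ)/def2-SVP.

-3.1 kcal/mol: by so much this step's barrier moves from B3LYP/def2-SVP, 64.2 kcal/mol, to B3LYP-D3(BJ)/def2-SVP, 61.1 kcal/mol. In its class, 76 steps computed alike, the same change comes to -4.4 kcal/mol in the median and to between -6.0 kcal/mol and -3.3 kcal/mol in eight of ten: this step lies over the upper end of that span.

The barrier at B3LYP-D3(BJ)/def2-SVP of a next step computed alike is estimated by its barrier at B3LYP/def2-SVP with the class's median added, give or take 1.6 kcal/mol: it held in eight of ten or more of these steps. Taken as it is, this step's barrier at B3LYP/def2-SVP misses the one at B3LYP-D3(BJ)/def2-SVP by 3.1 kcal/mol; adding the median gives 59.8 kcal/mol and leaves 1.3 kcal/mol: within the allowance; the allowance is the longer of the span's two sides from the median, so a step beyond the end nearer the median can still lie within the allowance. This step is itself among the 76 steps counted.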